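`CC[C:3](=[O:8])/[C:6](Cl)=[C:4](/C)[O:7][SiH:9](C)C`

You have O8-Si9 to make and O7-Si9 to break in this reaction: `CC[C:3](=[O:8])/[C:6](Cl)=[C:4](/C)[O:7][SiH:9](C)C>>CC/[C:3]([O:8][SiH:9](C)C)=[C:6](\Cl)[C:4](C)=[O:7]`. The step drawn here, read from left to right, is a 1,5-shift of a silyl group between the two oxygens of a silyl enol ether of a 1,3-dicarbonyl compound. So what are you looking at in the reactant? Walk along the chain from one oxygen to the other. O8 is a carbonyl oxygen, doubly bonded to C3. C3 carries an ethyl group and is singly bonded to C6. C6 carries the chlorine and is doubly bonded to C4. C4 carries a methyl group and is singly bonded to O7. O7 carries the silyl group, and its silicon, Si9, bears one hydrogen and two methyl groups. One end of the chain is therefore a ketone, the other end is a silyl enol ether, and the chlorine stands on the carbon that joins them. Five atoms, O7, C4, C6, C3 and O8, link the silicon's old partner to its new one. What does the chain between them have to do? Four bonds change order in the same step. C3-C6 rises to a double bond, and C4-O7 rises to a double bond. O8-C3 drops to a single bond, and C6-C4 drops to a single bond. And what is new in the product? C3 now bears the silylated oxygen O8 beside its ethyl group, and C4 is now a ketone carbon bearing its methyl group. Barriers from the reactant at its lowest located minimum, in electronic energy, in the gas phase, on geometries optimised at B3LYP-D3(BJ)/def2-SVP. At B3LYP/def2-SVP this step's barrier is 6.9 kcal/mol, at B3LYP-D3(BJ)/def2-SVP 7.1 kcal/mol: a move by +0.2 kcal/mol. The 49 steps of its class computed alike show -0.3 kcal/mol in the median for that change, eight of ten between -0.8 kcal/mol and +0.5 kcal/mol: this step lies inside that span. A small median move, -0.3 kcal/mol: on a next step of this class computed alike allow for 0.8 kcal/mol around the barrier at B3LYP/def2-SVP with the median added: so near the sum came to the barrier at B3LYP-D3(BJ)/def2-SVP in eight of ten or more of these steps. On this step itself 6.9 kcal/mol with the median added gives 6.6 kcal/mol, 0.5 kcal/mol from the 7.1 kcal/mol at B3LYP-D3(BJ)/def2-SVP: within that allowance.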